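The reacting atoms can be read off the drawn structures. In the azide `C=CC[N:2]=[N+:9]=[N-:6]` the three nitrogen atoms form a chain, N2, N9, N6. N2 is the end of the chain that bears the allyl group, and a methylene group separates N2 from the carbon-carbon double bond of that group. N9, in the middle, carries the formal positive charge, and N6, the free end, carries the formal negative charge. In the alkyne `[CH:8]#[C:1]Cc1ccoc1` C1 and C8 are joined by a triple bond. C8 is the terminal carbon and carries a hydrogen. C1 carries a methylene group, which links it to the furan ring at a ring carbon that is not bonded to the oxygen. The allyl double bond and the furan ring carry no labels, and both stand unchanged in the product as drawn.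

The labelled reaction is `C=CC[N:2]=[N+:9]=[N-:6].c1cc(C[C:1]#[CH:8])co1>>C=CC[n:2]1[n:9][n:6][c:1](Cc2ccoc2)[cH:8]1`. As drawn, from left to right, this step is a 1,3-dipolar cycloaddition of an azide to an alkyne. Two bonds form, N2-C8 and N6-C1. The product as drawn holds a five-membered ring of three nitrogen atoms and two carbon atoms. In that ring N9 lies between N2 and N6, and C8 is bonded to C1. The drawing places the allyl-bearing N2 on the hydrogen-bearing C8, and the free end N6 on C1, which keeps its methylene group.

Energies and bond orders now come in. Unless something else is named, an energy here is an electronic energy at B3LYP-D3(BJ)/def2-SVP in the gas phase, and a barrier is counted from the complex of the two partners. The bond orders are of Wiberg's kind, in the IAO basis. Along the path, the atom pairs to look at are N2 with C8 and N6 with C1. 4% into the stretch of the path in which the bonds change, the electronic energy at B3LYP-D3(BJ)/def2-SVP in the gas phase stands at 12.9 kcal/mol above the complex of the two partners; N2-C8 is 2.44 Å long (bond order 0.08), N6-C1 is 2.51 Å long (0.08).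

Where does the transition state lie? 29% of the stretch of the path in which the bonds change lies before the transition state. How high does it stand? The calculation gives a barrier of 18.1 kcal/mol at B3LYP-D3(BJ)/def2-SVP in the gas phase, in electronic energy, above the complex of the two partners. For the same transition state, the second level has a barrier of 22.5 kcal/mol at ωB97M-V/def2-TZVP//B3LYP-D3(BJ)/def2-SVP in the gas phase, in electronic energy, above the complex of the two partners. How far have the bond changes come there? Judged by how far the bond changes have come at the transition state, 22% on average (under 40% early, over 60% late), the transition state is early; the per cent of the stretch says where it lies on the way, which is another measure. The path has a single stage.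

The bonds to look at next are N2-C8 and N6-C1. 50% into the stretch of the path in which the bonds change, the electronic energy at B3LYP-D3(BJ)/def2-SVP in the gas phase stands at 11.4 kcal/mol above the complex of the two partners; N2-C8 is 1.99 Å long (bond order 0.55), N6-C1 is 1.95 Å long (0.59). The point at 50% of that stretch is not the path's end: its energy stands 83.3 kcal/mol above the minimum at the product end of the path. The step has a reaction energy of -71.9 kcal/mol at B3LYP-D3(BJ)/def2-SVP in the gas phase, in electronic energy, between the minima at the two ends of the path.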